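What could the forecaster see, and what was hidden? It had the two drawn structures, the list of changing bonds, and the level and medium. It had no energy, no length and no bond order from any calculation.

The reactant `C=C1N(C)[CH:1]=[CH:3][NH:5]1` is a five-membered ring in which N5 is bonded to C3, and C3 is drawn with a double bond to C1. In the product `C=C1N(C)[C@@H:1]2[CH-:3][N@H+:5]12` a new bond N5-C1 forms, and no drawn bond breaks. C1, C3 and N5 then make a ring of three atoms, fused to a ring of four. The drawing puts a formal negative charge on C3 and a formal positive charge on N5.

The forecaster reasoned that the electrons of the double bond would end up on C3. It thought that neither the methyl group nor the exocyclic methylene would stabilise a carbanion there. The forecaster judged that the conjugation of the reactant would be destroyed and that the product would lie high above it. From this it expected a very large barrier, only slightly above the cost of the reaction itself. The forecaster concluded that the transition state should look like the product, with the new bond expected close to single-bond length.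

What has to be known to begin with? The geometry of the saddle point. The calculation gives N5-C1 measuring 1.76 Å at the transition state, to be set beside N5-C1 measuring 1.49 Å at the product end of the path. On this distance: the blind forecast of 1.85 Å for N5-C1 at the transition state is 0.09 Å longer than the calculated value and counts as a hit.

A distance alone says nothing on how the electrons are shared. A word on definitions is needed: the charges are IAO charges and the bond orders are of Wiberg's kind, in the IAO basis, at B3LYP-D3(BJ)/def2-SVP. The calculation gives an N5-C1 bond order of 0.61 at the transition state, and N5-C1 stands at 67% of its change in bond order. The two other sides of the small ring show a C1-C3 bond order of 1.33 and an N5-C3 bond order of 0.91. How do the changes follow one another? The calculation finds that along the path the bonds change in one stage. Where on the path does the saddle point sit? On this question, the blind forecast that the transition state would be late holds: this is a late transition state.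

How high are the two ends of the path apart, and how high is the top? For the energies a convention comes in: what follows is electronic energy at ωB97M-V/def2-TZVP on geometries from B3LYP-D3(BJ)/def2-SVP in the gas phase wherever nothing else is named, with each barrier counted from the minimum at the reactant end of the path. The calculation gives a reaction energy in electronic energy between the minima at the two ends of the path at ωB97M-V/def2-TZVP//B3LYP-D3(BJ)/def2-SVP in the gas phase that comes to 90.6 kcal/mol. Does the top depend on the functional? Two checks come out as a 105.6 kcal/mol barrier in electronic energy above the minimum at the reactant end of the path at B3LYP-D3(BJ)/def2-SVP in the gas phase and a 103.9 kcal/mol barrier in electronic energy above the minimum at the reactant end of the path at M06-2X/def2-TZVP//B3LYP-D3(BJ)/def2-SVP in the gas phase. The value to be judged is a 102.4 kcal/mol barrier in electronic energy above the minimum at the reactant end of the path at ωB97M-V/def2-TZVP//B3LYP-D3(BJ)/def2-SVP in the gas phase. On the height of the barrier: the blind forecast of 72.0 kcal/mol for the barrier in electronic energy above the minimum at the reactant end of the path at ωB97M-V/def2-TZVP//B3LYP-D3(BJ)/def2-SVP in the gas phase lies 30.4 kcal/mol under the calculated value.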